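`O=c1o[cH:8][cH:3][c:4](-c2ccccc2)[cH:2]1.FC(F)(F)[C:9]#[CH:5]>>O=C1O[C@H:8]2[CH:3]=[C:4](c3ccccc3)[C@@H:2]1[CH:5]=[C:9]2C(F)(F)F`

`O=c1o[cH:8][cH:3][c:4](-c2ccccc2)[cH:2]1.[CH:5]#[CH:9]>>O=C1O[C@@H:8]2[CH:3]=[C:4](c3ccccc3)[C@H:2]1[CH:5]=[CH:9]2`

The pair shown is made of two reactions of a single class: each time, from left to right as drawn, a Diels-Alder reaction of a 2-pyrone with an alkyne.

One change between the two: C9 carries a trifluoromethyl group in the trifluoromethyl member and a hydrogen in the hydrogen member. Left-hand side, both members: the pyrone, a six-membered ring with a ring oxygen, a carbonyl carbon and a phenyl group on C4, plus an alkyne, C5 triple-bonded to C9, with a hydrogen on C5. Right-hand side, both members: one bridged bicyclic lactone. Two new bonds are there that the left-hand side lacks: C2-C5 and C8-C9. C2 and C8 are now the bridgeheads, linked by three two-atom bridges: C4 and C3, C5 and C9, and the carbonyl carbon with the ring oxygen. In the old ring, C2-C4 drops to a single bond, C3-C8 drops to a single bond, and C4-C3 rises to a double bond. C5-C9, triple on the left, is a double bond on the right. No pair of bonded atoms comes apart, and every atom of the left-hand side stands in the product. The changed group sits on C9 on both sides, right on an atom whose bonds change. On the left, C9 is an alkyne carbon. On the right, C9 is an alkene carbon bonded to the bridgehead C8 and to C5.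

Structures are not part of the comparison: reactants and products are those optimised at B3LYP-D3(BJ)/def2-SVP for both levels; the reaction energies compared are electronic ones, for the gas phase; for both members the reaction energy is taken between the separate, relaxed molecules of the two sides, right-hand side less left-hand side; reaction energies are ranked with their signs, the more negative being the lower, and not ranked at 1.0 kcal/mol or less apart.

The reaction energies at B3LYP/def2-SVP are -37.2 kcal/mol (the trifluoromethyl member) and -32.6 kcal/mol (the hydrogen member): a difference of 4.6 kcal/mol, and the trifluoromethyl member lies lower.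

The trifluoromethyl member's reaction energy at B3LYP-D3(BJ)/def2-SVP amounts to -45.3 kcal/mol, the hydrogen member's to -39.1 kcal/mol, so that the trifluoromethyl member lies 6.2 kcal/mol lower.

On paper, the hydrogen member's reaction forwards and the trifluoromethyl member's backwards add up to an exchange, whose energy is the hydrogen member's reaction energy less the trifluoromethyl member's.

The trifluoromethyl member's reaction energy shifts by -8.1 kcal/mol between B3LYP/def2-SVP and B3LYP-D3(BJ)/def2-SVP; the hydrogen member's shifts by -6.5 kcal/mol; the difference was +4.6 kcal/mol and becomes +6.2 kcal/mol: a change of 1.6 kcal/mol.

The count for this class covers 550 pairs built from 320 reactions: by size, reaction energies shift by 8.9 kcal/mol in the median and differences change by 1.2 kcal/mol; eight in ten differences change by no more than 2.3 kcal/mol; ranking is possible at B3LYP/def2-SVP for 433 pairs: at B3LYP-D3(BJ)/def2-SVP the ranking comes out the same in 377, opposite in 4, too close to call in 52; this pair is one of the pairs counted for the class.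

If a pair is a new one of this class, the difference at B3LYP/def2-SVP is kept as the estimate at B3LYP-D3(BJ)/def2-SVP, with 2.3 kcal/mol either way covering eight cases out of ten; of the 433 ranked pairs the ranking survives in 377; for a single reaction energy the median shift is 8.9 kcal/mol: at least twice a difference's 1.2 kcal/mol; whether either level is right in itself, these counts do not say.

In this pair the difference changes by 1.6 kcal/mol, within the rule's 2.3 kcal/mol; the ranking is the same both times: the trifluoromethyl member lies lower at B3LYP/def2-SVP and at B3LYP-D3(BJ)/def2-SVP.

How often such an estimate holds was counted on some computed cases of the class; for further cases it may hold less often.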